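Let us begin at the reactant end of the path, before any bond has started to change. You have two molecules in front of you, and here is the whole change as drawn: `CC(C)(C)[CH:6]=[C:5]=O.FC=[C:1]=[O:9]>>CC(C)(C)[C@@H:6]1[C:5](=O)[O:9]/[C:1]1=C\F`. The step drawn here, read from left to right, is a [2+2] cycloaddition of two ketenes to a 4-alkylidene beta-lactone (the diketene type).

Take the partners one at a time. What is the molecule on the left? It is a ketene that carries a tert-butyl group. C6 bears that group and one hydrogen, C6 is double-bonded to C5, and C5 is double-bonded to its own oxygen. And the molecule on the right? It is a ketene that carries fluorine. Its central carbon, C1, is double-bonded to the oxygen O9 on one side. On the other side C1 is double-bonded to a carbon that bears the fluorine and one hydrogen.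

Which atoms take part? You need four of them: C6 and C5 from the tert-butyl ketene, C1 and O9 from the fluorine ketene. Now read the bonds off the drawing. C6-C1 forms, and that new bond joins carbon to carbon. C5-O9 forms, and that new bond joins carbon to oxygen. Nothing breaks outright. C6-C5 drops to a single bond, and C1-O9 drops to a single bond.

What do you get? Walk round the new connections: from C6 to C5, from C5 to O9, from O9 to C1, and from C1 back to C6. The product is a lactone with a four-membered ring.

What does each of those atoms bear in the product? C6 still carries the tert-butyl group and its hydrogen, so the one large substituent of the step sits directly on a reacting carbon. C5 still carries its own oxygen as a carbonyl group, and O9 is now the ring oxygen between C5 and C1. C1 stays double-bonded to the fluorine-bearing carbon, and that double bond now stands outside the ring. The fluorine therefore sits on the atom next to C1, and it sits on no reacting atom itself.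

How far a bond has come means the share that it has made of its change in Wiberg bond order between the path's two ends; energies are electronic, at B3LYP-D3(BJ)/def2-SVP, in the gas phase, counted from the complex of the two partners. 14.3 kcal/mol is the barrier, -36.9 kcal/mol the reaction energy. At the saddle point C6-C1 measures 1.68 Å (bond order 0.68) and C5-O9 measures 2.50 Å (bond order 0.12). There the two forming bonds have come 40% of their way on the mean; in its class, 251 steps computed alike, the median is 33% and eight of ten lie between 26% and 44%: this step lies inside that span. These steps split at their median reaction energy, -30.8 kcal/mol: the more downhill half has its saddle points at a median of 28%, the other half at 39%: in this class the bonds have come less far at the saddle points of the more downhill steps; this step is of the more downhill half. Three classes computed alike, in the order of their median reaction energies, each with that median and with the median of how far the bonds have come at its saddle points: a 1,3-dipolar cycloaddition of an azimine to an alkyne, 158 steps: -51.5 kcal/mol, 30%; this step's class, 251 steps: -30.8 kcal/mol, 33%; a cheletropic loss of sulfur dioxide from a 3-sulfolene to a diene, 408 steps: +1.1 kcal/mol, 54%. Over the steps of this step's class the bond in C6-C1's place is the further along at the saddle point in 97 of every 100, the one in C5-O9's place in 0; in 3 the two are level or no call can be made; in this step C6-C1 is the further along. On a next step of this step's class allow for 11 points to either side of the class's median: eight of ten or more of its steps lie within that; less far the more downhill that next step is. At the more reliable ωB97M-V/def2-TZVP the median reaction energy for the cheletropic loss of sulfur dioxide from a 3-sulfolene to a diene would be about +14 kcal/mol in place of +1.1 kcal/mol.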